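`CCC(=O)[N-:2][N+:1](C)=[CH2:4].C[C:6]#[CH:7]>>CCC(=O)[N:2]1[N:1](C)[CH2:4][C:6](C)=[CH:7]1`

`CCC(=O)[N-:2][N+:1](C)=[CH2:4].FC(F)(F)[C:6]#[CH:7]>>CCC(=O)[N:2]1[N:1](C)[CH2:4][C:6](C(F)(F)F)=[CH:7]1`

The two reactions drawn here belong to one class: read from left to right, each is a 1,3-dipolar cycloaddition of an azomethine imine to an alkyne.

The methyl member and the trifluoromethyl member differ in one group, the one on C6 of the alkyne: a methyl group in the methyl member, a trifluoromethyl group in the trifluoromethyl member. The azomethine imine is the same molecule in both. It is a chain of three atoms: C4, a methylene end, is doubly bonded to N1, which bears a methyl group and the formal positive charge, and N1 is bonded to N2, which bears the formal negative charge and a propanoyl group. The alkyne has its triple bond between C6 and C7, and C7 carries a hydrogen. In both members two bonds form, C4-C6 and N2-C7, joining the ends of the chain to the two alkyne carbons. C4-N1 drops to a single bond, C6-C7 goes from triple to double, and no bond breaks as drawn. The changed group sits directly on C6, an atom that gains a bond. Each product holds a five-membered ring with two neighbouring nitrogen atoms, with the propanoyl group on one of them and a methyl group on the other; the changed group stands on the ring carbon C6, doubly bonded to C7.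

One set of geometries, from B3LYP-D3(BJ)/def2-SVP, serves both levels; every barrier below is an electronic energy in the gas phase; a gap is called only where it is larger than 1.0 kcal/mol; a barrier means, for both members, the height above the separated molecules.

At M06-2X/def2-TZVP the calculation gives 15.8 kcal/mol for the methyl member and 5.9 kcal/mol for the trifluoromethyl member: the trifluoromethyl member has the lower barrier, by 9.9 kcal/mol.

The methyl member's barrier stands at 15.1 kcal/mol and the trifluoromethyl member's at 5.2 kcal/mol at ωB97M-V/def2-TZVP; the gap is 9.9 kcal/mol, and the lower barrier is the trifluoromethyl member's.

Going from M06-2X/def2-TZVP to ωB97M-V/def2-TZVP, the barrier of the methyl member moves by -0.7 kcal/mol, that of the trifluoromethyl member by -0.7 kcal/mol: taken as the trifluoromethyl member's barrier less the methyl member's, the gap is -9.9 kcal/mol before the change and after, the same to the tenth.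

For the 158 pairs counted in this class, which 167 reactions make up, by size, the median move is 1.0 kcal/mol for a barrier and 0.2 kcal/mol for a gap, and eight gaps of ten move by 0.3 kcal/mol or less; the order that is called at M06-2X/def2-TZVP, in 119 pairs, stands at ωB97M-V/def2-TZVP in 119, is turned round in none and is too close to call in none; the count takes in this pair too.

Turning to a further pair of the class, the gap at ωB97M-V/def2-TZVP is estimated as the gap at M06-2X/def2-TZVP, plus or minus 0.3 kcal/mol in eight cases of ten; against a gap's 0.2 kcal/mol, a barrier's own median move is 1.0 kcal/mol: twice as much or more; the 0.3 kcal/mol comes from the spread of the gaps' moves and says nothing of the error of either level.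

Worked on this pair: a move of 0.0 kcal/mol, within the allowance of 0.3 kcal/mol; and the order stands: the lower barrier is the trifluoromethyl member's at M06-2X/def2-TZVP and at ωB97M-V/def2-TZVP.

How often such an estimate holds was counted on some computed cases of the class; for further cases it may hold less often.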